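Which bonds have to be made and broken in `C[SiH:4](C)[C:8](c1ccc(C#N)cc1)=[O:5]>>C[SiH:4](C)[O:5][C:8]c1ccc(C#N)cc1`, and what does the calculation give for the barrier of this step?

As drawn, from left to right, this step is a 1,2-shift of silicon from carbon to oxygen in an acylsilane.

The bond to be made is Si4-O5, and the bond to be broken is Si4-C8. The reactant is a single neutral molecule. Its silicon atom, Si4, carries two methyl groups and one hydrogen, and its fourth bond runs to C8. C8 is the carbonyl carbon: it is double-bonded to O5 and also carries a benzene ring. That six-membered ring has a cyano group on the ring carbon opposite the one joined to C8. In the reactant, O5 has C8 as its sole neighbour, and Si4 and O5 are linked through C8 alone. In the product, the new Si4-O5 bond places O5 between Si4 and C8. C8-O5 drops to a single bond. C8 now bears two bonds as drawn, one to O5 and one to the ring: it is a neutral carbene carbon.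

Gas phase, electronic energies, barriers from the reactant at its lowest located minimum; the geometries come from B3LYP-D3(BJ)/def2-SVP.

The barrier of this step: 36.8 kcal/mol at B3LYP-D3(BJ)/def2-SVP; 33.3 kcal/mol at B3LYP-D3(BJ)/def2-TZVP; the move, -3.5 kcal/mol.

That move has a median of -3.6 kcal/mol in its class (87 steps computed alike) and runs from -4.1 kcal/mol to -3.2 kcal/mol in eight of ten: this step lies inside that span.

The barrier at B3LYP-D3(BJ)/def2-TZVP of a next step computed alike is estimated by its barrier at B3LYP-D3(BJ)/def2-SVP with the class's median added, give or take 0.5 kcal/mol: the sum lay that near in eight of ten or more of the steps counted.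

This step itself: 36.8 kcal/mol at B3LYP-D3(BJ)/def2-SVP against 33.3 kcal/mol at B3LYP-D3(BJ)/def2-TZVP, 3.5 kcal/mol apart; with the median added 33.2 kcal/mol, 0.1 kcal/mol apart: within the allowance.

This step is not among the 87 steps counted.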